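A: In `C[Si](C)(C)C/C=[C:1]1\[CH2:3][C:6](=O)[O:7]1` the atom C1 carries an exocyclic double bond to a carbon that bears one hydrogen and a trimethylsilylmethyl group.

B: And what stands next to C1?

A: C3 is a methylene group, O7 is the ring oxygen, and C6 is a carbonyl carbon bonded to C3 and O7, with its own oxygen outside the ring. Silicon stands two carbons away from C1, with its three methyl groups.

B: So the reactant is a lactone?

A: Yes, and the drawn ring has four atoms, every one of them labelled.

B: What does the step make of it?

A: The step runs `C[Si](C)(C)C/C=[C:1]1\[CH2:3][C:6](=O)[O:7]1>>C[Si](C)(C)CC=[C:1]=[O:7].O=[C:6]=[CH2:3]`. Both products are ketenes.

B: Which ring bonds have to go?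

A: C3-C1 breaks and C6-O7 breaks. Those two bonds share no atom, so the four ring atoms leave as two pairs.

B: Which atoms stay paired?

A: C3 stays on C6, and this pair, with the two hydrogens on C3 and the carbonyl oxygen on C6, is the unsubstituted ketene `C=C=O`. C1 stays on O7, and this pair takes the exocyclic carbon and the silyl chain along into `C[Si](C)(C)CC=C=O`.

B: What becomes of the two ring bonds left over?

A: C3-C6 rises to a double bond, and O7-C1 rises to a double bond. The exocyclic double bond on C1 stands at both ends of the step, in the ring compound and in the substituted ketene.

B: How high is the barrier to all of this?

A: No structure was relaxed in a solvent: each number there rests on single points at the gas-phase geometries and is set against the gas phase; energies are electronic, at B3LYP-D3(BJ)/def2-SVP, the barrier counted from the minimum at the reactant end of the path; 0.5 kcal/mol or less counts as about the same.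

B: For the step itself the calculation finds a barrier of 50.9 kcal/mol in the gas phase.

A: The conductor-like model lowers the barrier by 4.8 kcal/mol in acetonitrile and lowers it by 2.4 kcal/mol in toluene.

B: SMD lowers the barrier by 4.4 kcal/mol in acetonitrile and lowers it by 1.4 kcal/mol in toluene.

A: Between the conductor-like model and SMD the barrier differs most for toluene: by 1.0 kcal/mol, SMD's being the higher.

B: By charge is meant the IAO charge.

A: The labelled atoms are the four ring atoms of the drawn reactant, C1, C3, C6 and O7: at them C3-C1 breaks, C6-O7 breaks, C3-C6 rises to a double bond and O7-C1 rises to a double bond.

B: At the transition state the labelled atoms bear 0.34 e more charge, signs aside, than at the reactant end of the path.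

A: Take 100 steps computed alike whose labelled atoms bear over 0.10 e more charge, signs aside, at the transition state: acetonitrile in the conductor-like model lowers the barrier in 62 of them, leaves it about the same in 21 and raises it in 17; this step is among the 62 with the lower barrier; in SMD acetonitrile lowers this step's barrier.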